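The ring of five atoms at the saddle point of `Fc1cccc([C:8]#[N+:3][O-:2])c1.C[C:5]#[C:6]C(F)(F)F>>C[c:5]1[o:2][n:3][c:8](-c2cccc(F)c2)[c:6]1C(F)(F)F` is the place to start: C8, N3, O2, C5 and C6 are the reacting atoms. The step drawn here, read from left to right, is a 1,3-dipolar cycloaddition of a nitrile oxide to an alkyne.

Now the drawing itself. C8 carries the fluorophenyl ring and is joined to N3 by a triple bond; N3 carries O2, with the plus charge on N3 and the minus charge on O2. In the other molecule, C5 carries the methyl group, C6 carries the trifluoromethyl group, and a triple bond joins C5 and C6. Two bonds form: C8-C6 and O2-C5. In the product, C5 is bonded to O2 and C6, and C6 is bonded to C5 and C8. The methyl group therefore stands on the ring carbon bonded to oxygen, and the trifluoromethyl group on the ring carbon bonded to the carbon with the fluorophenyl ring.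

The saddle point and the minima on both sides were optimised at B3LYP-D3(BJ)/def2-SVP in gas phase; each other level here is a single point on those structures. How high is the barrier over the two separated molecules? How far does that number differ from level to level? And what does the reaction energy come to at each level?

Unless something else is named, an energy here is an electronic energy at B3LYP-D3(BJ)/def2-SVP in the gas phase and a barrier is counted from the separated molecules.

Shifts come first, one functional after another, and within a functional one basis set after another. Start with the level that keeps the basis set and carries the plain functional name. Set against B3LYP-D3(BJ)/def2-SVP, B3LYP/def2-SVP//B3LYP-D3(BJ)/def2-SVP raises the barrier, counted from the separated molecules, by 7.1 kcal/mol; both barriers are in electronic energy in the gas phase. The next level changes the basis set alone. Set against B3LYP-D3(BJ)/def2-SVP, B3LYP-D3(BJ)/6-31G(d)//B3LYP-D3(BJ)/def2-SVP lowers the barrier, counted from the separated molecules, by 1.9 kcal/mol; both barriers are in electronic energy in the gas phase. The one after it keeps that basis set and changes the functional. Set against B3LYP-D3(BJ)/def2-SVP, M06-2X/6-31G(d)//B3LYP-D3(BJ)/def2-SVP raises the barrier, counted from the separated molecules, by 3.2 kcal/mol; both barriers are in electronic energy in the gas phase. A third functional remains, with two basis sets. Set against B3LYP-D3(BJ)/def2-SVP, ωB97X-D/6-311+G(d,p)//B3LYP-D3(BJ)/def2-SVP raises the barrier, counted from the separated molecules, by 5.3 kcal/mol; both barriers are in electronic energy in the gas phase. Its second basis set is the one the geometry's own level uses. Set against B3LYP-D3(BJ)/def2-SVP, ωB97X-D/def2-SVP//B3LYP-D3(BJ)/def2-SVP raises the barrier, counted from the separated molecules, by 3.7 kcal/mol; both barriers are in electronic energy in the gas phase.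

Now the barriers themselves, in that same order of levels, with the geometry's own level at the head. Keeping the structures of the saddle point and of the minima on both sides as B3LYP-D3(BJ)/def2-SVP gave them, the barrier in electronic energy above the separated molecules in the gas phase is 8.2 kcal/mol at B3LYP-D3(BJ)/def2-SVP, 15.3 kcal/mol at B3LYP/def2-SVP, 6.3 kcal/mol at B3LYP-D3(BJ)/6-31G(d), 11.4 kcal/mol at M06-2X/6-31G(d), 13.5 kcal/mol at ωB97X-D/6-311+G(d,p) and 11.9 kcal/mol at ωB97X-D/def2-SVP.

The reaction energies get their own note, in the same order. The step carries a reaction energy of -83.9 kcal/mol between the separate, relaxed molecules of the two sides, in electronic energy at B3LYP-D3(BJ)/def2-SVP in the gas phase. Next stands a reaction energy of -76.0 kcal/mol between the separate, relaxed molecules of the two sides, in electronic energy at B3LYP/def2-SVP//B3LYP-D3(BJ)/def2-SVP in the gas phase. Then comes a reaction energy of -87.7 kcal/mol between the separate, relaxed molecules of the two sides, in electronic energy at B3LYP-D3(BJ)/6-31G(d)//B3LYP-D3(BJ)/def2-SVP in the gas phase. Behind it stands a reaction energy of -92.1 kcal/mol between the separate, relaxed molecules of the two sides, in electronic energy at M06-2X/6-31G(d)//B3LYP-D3(BJ)/def2-SVP in the gas phase. The final two are a reaction energy of -84.8 kcal/mol between the separate, relaxed molecules of the two sides, in electronic energy at ωB97X-D/6-311+G(d,p)//B3LYP-D3(BJ)/def2-SVP in the gas phase and a reaction energy of -90.4 kcal/mol between the separate, relaxed molecules of the two sides, in electronic energy at ωB97X-D/def2-SVP//B3LYP-D3(BJ)/def2-SVP in the gas phase.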